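What sits at the reacting atoms in `C1CC([C@H:7]2[CH:4]=[CH:5][CH2:6][N:9]=[N:2]2)C1>>C1CC(/[CH:7]=[CH:4]\[CH:5]=[CH2:6])C1.[N:2]#[N:9]`? C7 bears a cyclobutyl group and one hydrogen, C6 bears two hydrogens, and each of these carbons is bonded to a ring nitrogen: C7 to N2, C6 to N9.

As drawn, from left to right, this step is a retro-Diels-Alder loss of dinitrogen from a 3,6-dihydropyridazine to a diene.

What is each molecule? The reactant `C1=C[C@H](C2CCC2)N=NC1` is a six-membered ring of four carbons and two nitrogens, with one carbon-carbon double bond, one nitrogen-nitrogen double bond and a cyclobutyl substituent. Two molecules stand on the product side: the diene `C=C/C=C\C1CCC1`, an open chain of four carbons with the cyclobutyl group on one end, and dinitrogen `N#N`.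

Which bonds are gone? C7-N2 breaks and C6-N9 breaks, and the ring opens.

Which bonds are new? C7-C4 rises to a double bond and C5-C6 rises to a double bond, while C4-C5 drops to a single bond. N9-N2 rises to a triple bond.

How is the diene drawn at its ends? The double bond C7-C4 is drawn cis, with the cyclobutyl group on C7 and C5 on C4 at the same side. C6 is a methylene end. C7 is a stereocentre in the reactant as drawn, and in the diene it is a doubly bonded carbon.

One set of geometries, optimised at B3LYP-D3(BJ)/def2-SVP, serves both levels; by reaction energy is meant the difference between the separate, relaxed molecules of the two sides; electronic energies in the gas phase are used throughout.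

From M06-2X/def2-TZVP to ωB97M-V/def2-TZVP this step's reaction energy goes from -37.8 kcal/mol to -36.9 kcal/mol: a shift of +0.9 kcal/mol.

Within the class, over 345 counted steps, the same change of level shifts the reaction energy by +1.1 kcal/mol in the median, by +0.6 kcal/mol to +1.8 kcal/mol in eight of ten; among those counted, this step lies inside that span.

For a further step in this class, add 1.1 kcal/mol to its reaction energy at M06-2X/def2-TZVP to estimate the one at ωB97M-V/def2-TZVP, usually to within 0.7 kcal/mol, that span's farthest reach from its median; the margin is on the shift between the two levels alone, not on how accurate either level is.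

Applied to this step, the rule turns -37.8 kcal/mol into -36.7 kcal/mol (plus 1.1 kcal/mol); the calculation at ωB97M-V/def2-TZVP has -36.9 kcal/mol, 0.2 kcal/mol away, inside the margin.

How often such an estimate holds was counted on some computed cases of the class; for further cases it may hold less often.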